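Student: How does the terminal oxygen of this peroxide close onto the carbon, and where along the way does the energy top out?

Let us begin at the reactant end, with the molecule as it is drawn: `N/[O+]=[C:5](/N)[O:3][O-:7]`. The carbon C5 carries three things worth naming. It is double-bonded to a positively charged oxygen that itself bears an amino group, it holds an amino group of its own, and it is single-bonded to O3. O3 in turn is bonded to O7, the terminal oxygen with the negative formal charge. So the plus and the minus sit in the same molecule, and O7 is two bonds away from C5.

Now look at the product, `NO[C:5]1(N)[O:7][O:3]1`. There C5, O3 and O7 make a three-membered ring, and both formal charges are gone. The oxygen that was cationic is now joined to C5 by a single bond. Reading the two drawings side by side, one new bond appears: C5-O7 forms. The whole change is `N/[O+]=[C:5](/N)[O:3][O-:7]>>NO[C:5]1(N)[O:7][O:3]1`.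

That leaves several things the drawings cannot tell us. Where on the path does the transition state lie? How long is C5-O7 at different places along the way, and how much of a bond is it there? How high is the climb?

Two conventions must be fixed for the answers. For the energies, the level is B3LYP-D3(BJ)/def2-SVP in the gas phase and the energies are given in electronic energy, unless something else is named; a barrier is counted from the minimum at the reactant end of the path. For the bonding, by bond order is meant the Wiberg bond order in the IAO basis.

Take the position of the saddle point to start with. Here the reacting atoms C5, O3 and O7 form a ring of three atoms, and the transition state lies at 4% of the stretch of the path in which the bonds change. As a verdict on that position, judged by how far the bond changes have come, the transition state is early.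

Next, the height. The calculation finds a 3.3 kcal/mol barrier in electronic energy above the minimum at the reactant end of the path at B3LYP-D3(BJ)/def2-SVP in the gas phase. On the same geometries, the second method returns a 2.8 kcal/mol barrier in electronic energy above the minimum at the reactant end of the path at ωB97M-V/def2-TZVP//B3LYP-D3(BJ)/def2-SVP in the gas phase.

Now walk on past the saddle point and keep your eye on the gap between O7 and C5, the one distance that has to close for the ring to exist. At a place beyond the top, 26% into the stretch of the path in which the bonds change, the electronic energy at B3LYP-D3(BJ)/def2-SVP in the gas phase stands at 2.5 kcal/mol above the minimum at the reactant end of the path; C5-O7 is 2.00 Å long (bond order 0.23).

You may ask where the new bond reaches the midpoint of its change. In the calculation, C5-O7 is half changed at 59% of the stretch of the path in which the bonds change. You may also ask whether anything interrupts the journey, such as a resting place between the two ends. On this point, the path runs in one stage.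

Finally, go almost to the product end and look at the same pair of atoms once more, now as two members of the closed ring. There, 98% into the stretch of the path in which the bonds change, the electronic energy at B3LYP-D3(BJ)/def2-SVP in the gas phase stands at 13.3 kcal/mol below the minimum at the reactant end of the path; C5-O7 is 1.45 Å long (bond order 0.79).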